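Here is today's case, so look at it closely: `C[Si](C)(C)[N:9]=[N+:8]=[N-:7].O=C(C(F)(F)F)[CH:6]=[CH2:2]>>C[Si](C)(C)[N:9]1[N:8]=[N:7][CH2:2][C@H:6]1C(=O)C(F)(F)F`. What was the forecaster's first thought on seeing these structures? The forecaster thought that the trifluoroacetyl group would leave the C6-C2 double bond strongly electron-poor.

The step drawn here, read from left to right, is a 1,3-dipolar cycloaddition of an azide to an alkene.

Partner A is `C[Si](C)(C)[N:9]=[N+:8]=[N-:7]`, which bears N7, N8 and N9, and partner B is `[CH2:2]=[CH:6]C(=O)C(F)(F)F`, which bears C2 and C6.

Now read the drawing with me, as you would at the board. In partner A the three nitrogens form a chain: N9 carries the trimethylsilyl group, N8 carries a formal positive charge and N7 a formal negative one. In partner B, C2 is the methylene end of the double bond and C6 carries the trifluoroacetyl group. Two bonds form, N9-C6 and N7-C2. N9-N8 drops to a single bond, and so does C6-C2. The product holds a ring of five atoms, made of N9, N8, N7, C2 and C6.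

What would all this mean for the two new bonds? The forecaster reasoned that partner A would donate into the empty orbital of partner B. It expected that empty orbital to be concentrated on C2, and it mistakenly expected the filled orbital of partner A to be concentrated on N7, though in an azide the HOMO is largest on the substituted nitrogen, here N9. On the forecaster's premise, N7 and C2 should find each other first, and N7-C2 should be clearly the shorter bond at the transition state. The forecaster expected N9-C6 to lag.

How high should the barrier be? The forecaster reasoned that the electron-poor double bond would bring the barrier down. It also thought that azides were sluggish dipoles and that the silyl group would donate a little. The forecaster weighed these effects against each other and inferred a figure for the climb from the complex of the two partners.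

And what should the transition state look like? The forecaster pictured one bond half-formed and the other barely begun, and it concluded that the transition state would be central.

Now we open the calculation. The path has a single stage.

Begin at the methylene end, where the optimised structure has N7-C2 at 1.94 Å at the transition state. The forecast of 2.15 Å for N7-C2 is 0.21 Å longer than the calculated value.

Now go to the other end of the ring, where the calculation shows N9-C6 at 2.14 Å. The forecast of 2.45 Å for N9-C6 is 0.31 Å longer than the calculated value.

For scale, compare N9-C6 at 1.48 Å at the product end of the path and N7-C2 at 1.48 Å.

How far have the bonds come? By bond order is meant the Wiberg bond order in the IAO basis, by charge the IAO charge, at B3LYP-D3(BJ)/def2-SVP. The two forming bonds carry an N7-C2 bond order of 0.50 at the transition state and an N9-C6 bond order of 0.34. Inside the partners you find an N9-N8 bond order of 1.52, a C6-C2 bond order of 1.40 and an N8-N7 bond order of 1.99. Put on a scale from one end of the path to the other, N7-C2 stands at 50% of its change in bond order, and N9-C6 stands at 35% of its change in bond order. On average the two forming bonds stand at 42% of their change in bond order. The blind forecast that the transition state would be central holds: the saddle point is central.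

Turn now to the frontier orbitals of the two partners: the gap from the HOMO of partner A to the LUMO of partner B at B3LYP-D3(BJ)/def2-SVP, 4.5 eV, is smaller than the gap from the HOMO of partner B to the LUMO of partner A at B3LYP-D3(BJ)/def2-SVP, 7.9 eV.

What does it cost to reach this structure? Unless something else is named, barriers are counted from the complex of the two partners and given in electronic energy, in the gas phase, at M06-2X/def2-TZVP//B3LYP-D3(BJ)/def2-SVP. Start with what each partner pays: the electronic distortion energy of partner B at B3LYP-D3(BJ)/def2-SVP in the gas phase, 9.9 kcal/mol, is smaller than that of partner A, 26.6 kcal/mol. Against that payment stands an electronic interaction energy of -26.8 kcal/mol between the two distorted partners at the transition state at B3LYP-D3(BJ)/def2-SVP in the gas phase. The 26.6 kcal/mol of electronic energy to distort partner A, the 9.9 kcal/mol of electronic energy to distort partner B and the electronic interaction energy of -26.8 kcal/mol between them add up to the barrier of 9.7 kcal/mol in electronic energy above the separated molecules at B3LYP-D3(BJ)/def2-SVP in the gas phase.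

What lies at the far end of the path? There you meet a reaction energy of -11.9 kcal/mol in electronic energy between the minima at the two ends of the path at M06-2X/def2-TZVP//B3LYP-D3(BJ)/def2-SVP in the gas phase.

And the height of the step itself? The calculated profile has a barrier that comes to 25.3 kcal/mol in electronic energy above the complex of the two partners at M06-2X/def2-TZVP//B3LYP-D3(BJ)/def2-SVP in the gas phase. The blind forecast of 14.5 kcal/mol for the barrier in electronic energy above the complex of the two partners at M06-2X/def2-TZVP//B3LYP-D3(BJ)/def2-SVP in the gas phase lies 10.8 kcal/mol under the calculated value.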